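Let us look at what sits on the reacting atoms before anything else. The dipole is `C/[N+:6]([CH2-:7])=[CH:3]/C`: N6 is its middle atom and carries a methyl group, C3 carries a methyl group and a hydrogen, and C7 is a bare methylene end. The alkene is `C/[CH:2]=[CH:9]\OC(F)(F)F`: C2 carries a methyl group and C9 carries the trifluoromethoxy group through its oxygen. The double bond of the alkene is cis as drawn.

We have two ends on each partner, so there are two ways to pair them. Path 1 and path 2 join C3 to C2 and C7 to C9, and we write path 1 as `C/[N+:6]([CH2-:7])=[CH:3]/C.C/[CH:2]=[CH:9]\OC(F)(F)F>>C[N:6]1[CH2:7][C@H:9](OC(F)(F)F)[C@H:2](C)[C@H:3]1C`. Path 3 and path 4 join C3 to C9 and C7 to C2, and we write path 4 as `C/[N+:6]([CH2-:7])=[CH:3]/C.C/[CH:2]=[CH:9]\OC(F)(F)F>>C[N:6]1[CH2:7][C@@H:2](C)[C@@H:9](OC(F)(F)F)[C@H:3]1C`. Either way two new bonds form and a ring of five atoms closes, holding N6, C3, C7, C2 and C9. C3-N6 drops to a single bond, and C2-C9 drops to a single bond as well. Within each pairing the two paths go by a name, taken from the methyl group on the alkene: path 1 and path 3 are endo, path 2 and path 4 are exo.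

What would one expect from the structures? The forecaster reasoned that the methyl group on C3 would push the occupied frontier orbital toward C7. It reasoned that C2 would carry the larger frontier coefficient of the alkene. The forecaster judged that pairing C7 with C2 and C3 with C9 would suit these electronics and would keep the two methyl-bearing carbons apart. The forecaster expected that path 1 and path 2 would force those two methyl groups against each other at a cost in the transition state. It thought that path 3 and path 4 would lie below path 1 and path 2. The forecaster thought that the endo approach would tuck the large trifluoromethoxy group beneath the dipole. It expected that the exo approach would be slightly lower in each pairing. It expected that path 4 would have the lowest barrier and that path 1 would have the highest.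

Here the level is ωB97M-V/def2-TZVP//B3LYP-D3(BJ)/def2-SVP in the gas phase, energies are told in electronic energy and a barrier is measured from the separated molecules, save where something else is named. Now the four barriers. The blind forecast that the barriers would rise in the order path 4, path 3, path 2 and path 1 stays open: the calculation does not settle it: in rising order of the barrier in electronic energy above the separated molecules at ωB97M-V/def2-TZVP//B3LYP-D3(BJ)/def2-SVP in the gas phase: path 4, 2.3 kcal/mol, and path 3, 2.4 kcal/mol, and path 2, 2.6 kcal/mol, and path 1, 3.1 kcal/mol, about the same.

Let us put the saddle points themselves on the board. By bond order is meant the Wiberg bond order in the IAO basis, at B3LYP-D3(BJ)/def2-SVP.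

We start with path 1. C3-C2 at the transition state of path 1, 2.42 Å, and C7-C9, 2.43 Å, are about the same. At the transition state of path 1, C3-C2 and C7-C9 are about equally far along, with a synchronicity of 1.00 at the transition state of path 1. The two forming bonds have made 26% of their change in bond order on average at the transition state of path 1.

Path 4 joins the other pairs of carbons, C3 with C9 and C7 with C2. C3-C9 at the transition state of path 4, 2.51 Å, is longer than C7-C2, 2.40 Å. At the transition state of path 4, C7-C2 and C3-C9 are about equally far along, with a synchronicity of 0.94 at the transition state of path 4. The two forming bonds have made 26% of their change in bond order on average at the transition state of path 4.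

Path 3 makes those same new bonds under the name endo. C7-C2 at the transition state of path 3, 2.47 Å, is longer than C3-C9, 2.40 Å. At the transition state of path 3, C7-C2 and C3-C9 are about equally far along, with a synchronicity of 0.99 at the transition state of path 3. The two forming bonds have made 25% of their change in bond order on average at the transition state of path 3.

Path 2 brings us back to C3-C2 and C7-C9 under the name exo. C3-C2 at the transition state of path 2, 2.44 Å, and C7-C9, 2.47 Å, are about the same. At the transition state of path 2, C3-C2 and C7-C9 are about equally far along, with a synchronicity of 0.97 at the transition state of path 2. The two forming bonds have made 25% of their change in bond order on average at the transition state of path 2.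

Where do all four stand on their way from the separated molecules? The transition state is early in all four paths.

Now we set path 4 beside path 3. The barrier in electronic energy above the separated molecules at ωB97M-V/def2-TZVP//B3LYP-D3(BJ)/def2-SVP in the gas phase of path 4 and that of path 3 lie 0.1 kcal/mol apart, which counts as about the same. Path 4 and path 3 lie too close to name a winner. We take path 2 next. The barrier in electronic energy above the separated molecules at ωB97M-V/def2-TZVP//B3LYP-D3(BJ)/def2-SVP in the gas phase of path 4 and that of path 2 lie 0.3 kcal/mol apart, which counts as about the same. And then path 1. The barrier in electronic energy above the separated molecules at ωB97M-V/def2-TZVP//B3LYP-D3(BJ)/def2-SVP in the gas phase of path 4 and that of path 1 lie 0.8 kcal/mol apart, which counts as about the same.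

We turn to the products on the board. Path 1 ends in `C[C@H]1[C@@H](OC(F)(F)F)CN(C)[C@@H]1C`, path 4 in `C[C@@H]1CN(C)[C@H](C)[C@@H]1OC(F)(F)F`, path 3 in `C[C@@H]1CN(C)[C@@H](C)[C@@H]1OC(F)(F)F` and path 2 in `C[C@H]1[C@@H](OC(F)(F)F)CN(C)[C@H]1C`. In rising order of the reaction energy in electronic energy between the separate, relaxed molecules of the two sides at ωB97M-V/def2-TZVP//B3LYP-D3(BJ)/def2-SVP in the gas phase: path 1, -72.8 kcal/mol, and path 3, -72.8 kcal/mol, about the same; path 4, -71.4 kcal/mol, and path 2, -70.8 kcal/mol, about the same.

One more set of barriers belongs on the board. Path 1 has a -0.5 kcal/mol barrier in electronic energy above the separated molecules at B3LYP-D3(BJ)/def2-SVP in the gas phase on path 1. Path 4 has a -1.7 kcal/mol barrier in electronic energy above the separated molecules at B3LYP-D3(BJ)/def2-SVP in the gas phase on path 4. Path 3 has a -1.2 kcal/mol barrier in electronic energy above the separated molecules at B3LYP-D3(BJ)/def2-SVP in the gas phase on path 3. Path 2 has a -0.8 kcal/mol barrier in electronic energy above the separated molecules at B3LYP-D3(BJ)/def2-SVP in the gas phase on path 2.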